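Before any energy can be trusted, what does the drawing itself say? Here it is: `CO[c:9]1o[cH:6][cH:5][cH:4]1.COC(=O)C[CH:7]=[O:3]>>COC(=O)C[C@@H:7]1[C@@:9]2(OC)O[C@H:6]([CH:5]=[CH:4]2)[O:3]1`. C9 carries a methoxy group and C6 a hydrogen, and both are bonded to the ring oxygen. C7 is the aldehyde carbon, double-bonded to O3, and a methylene group links it to the ester group. The step drawn here, read from left to right, is a hetero-Diels-Alder reaction of a diene with a heterodienophile. Which bonds have to change? The two bonds that form are C9-C7 and C6-O3. Alongside them, C7-O3 drops to a single bond, C9-C4 and C5-C6 drop to single bonds, and C4-C5 rises to a double bond.

What could be foreseen from this alone? One would expect the methoxy group to activate the furan ring as a diene. The forecaster reasoned that the aldehyde carbonyl was a good electrophile. It expected a barrier lower than that of a simple furan with an alkene, because the diene would be activated. Giving up the weak pi system of the ring and building the bicyclic skeleton should cost energy. The forecaster reasoned that two new sigma bonds would pay for this. Two oxygens on C9 should add a further gain. The forecaster expected the balance to come out downhill.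

How high, then, is the climb? Unless the sentence names something else, read every energy as electronic energy at ωB97M-V/def2-TZVP on geometries from B3LYP-D3(BJ)/def2-SVP in the gas phase and every barrier as measured from the separated molecules. The saddle point comes with a barrier of 21.2 kcal/mol at ωB97M-V/def2-TZVP//B3LYP-D3(BJ)/def2-SVP in the gas phase, in electronic energy, above the separated molecules. The blind forecast of 22.0 kcal/mol for the barrier in electronic energy above the separated molecules at ωB97M-V/def2-TZVP//B3LYP-D3(BJ)/def2-SVP in the gas phase proved 0.8 kcal/mol too high, which counts as a hit.

What happens to that number when the method changes and the structures stay? One set of structures, the saddle point and the minima on both sides as optimised at B3LYP-D3(BJ)/def2-SVP, gives a barrier in electronic energy above the separated molecules in the gas phase of 17.7 kcal/mol at B3LYP-D3(BJ)/def2-SVP, 26.2 kcal/mol at B3LYP/6-31G(d), 17.4 kcal/mol at M06-2X/6-31G(d), 20.1 kcal/mol at ωB97X-D/def2-SVP and 21.2 kcal/mol at ωB97M-V/def2-TZVP. How far does each method stand from the one that made the geometries? With B3LYP-D3(BJ)/def2-SVP as the reference, B3LYP/6-31G(d)//B3LYP-D3(BJ)/def2-SVP gives a barrier, counted from the separated molecules, that is 8.5 kcal/mol higher, in electronic energy in the gas phase. Next, with B3LYP-D3(BJ)/def2-SVP as the reference, M06-2X/6-31G(d)//B3LYP-D3(BJ)/def2-SVP moves the barrier, counted from the separated molecules, by no more than 0.3 kcal/mol, in electronic energy in the gas phase: the two values count as about the same. The third comparison runs the same way: with B3LYP-D3(BJ)/def2-SVP as the reference, ωB97X-D/def2-SVP//B3LYP-D3(BJ)/def2-SVP gives a barrier, counted from the separated molecules, that is 2.4 kcal/mol higher, in electronic energy in the gas phase.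

Does a surrounding continuum move the number? The barrier, counted from the separated molecules, rises by 1.4 kcal/mol on the way from the gas phase into a conductor-like polarizable continuum model of toluene, at B3LYP-D3(BJ)/def2-SVP, in electronic energy, and the barrier, counted from the separated molecules, rises by 1.8 kcal/mol on the way from the gas phase into the SMD (solvation model based on density) continuum model of toluene, at B3LYP-D3(BJ)/def2-SVP, in electronic energy. A second solvent comes next. The barrier, counted from the separated molecules, rises by 2.6 kcal/mol on the way from the gas phase into a conductor-like polarizable continuum model of acetonitrile, at B3LYP-D3(BJ)/def2-SVP, in electronic energy, and the barrier, counted from the separated molecules, rises by 2.8 kcal/mol on the way from the gas phase into the SMD (solvation model based on density) continuum model of acetonitrile, at B3LYP-D3(BJ)/def2-SVP, in electronic energy.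

Where does the step lead? The path carries a 9.6 kcal/mol reaction energy at B3LYP-D3(BJ)/def2-SVP in the gas phase, in electronic energy, between the minima at the two ends of the path. It also carries a 2.7 kcal/mol reaction energy at ωB97M-V/def2-TZVP//B3LYP-D3(BJ)/def2-SVP in the gas phase, in electronic energy, between the minima at the two ends of the path. The separated molecules show a -3.3 kcal/mol reaction energy at ωB97M-V/def2-TZVP//B3LYP-D3(BJ)/def2-SVP in the gas phase, in electronic energy, between the separate, relaxed molecules of the two sides. The blind forecast of -10.0 kcal/mol for the reaction energy in electronic energy between the separate, relaxed molecules of the two sides at ωB97M-V/def2-TZVP//B3LYP-D3(BJ)/def2-SVP in the gas phase proved 6.7 kcal/mol too low.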